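`[CH:4]#[N+:6][CH2-:8].CO/[CH:1]=[CH:7]/C>>CO[C@H:1]1[CH2:8][N:6]=[CH:4][C@@H:7]1C`

`[CH:4]#[N+:6][CH2-:8].C/[CH:7]=[CH:1]/C>>C[C@@H:7]1[CH:4]=[N:6][CH2:8][C@H:1]1C`

Read from left to right, both reactions drawn here are of one class: each is a 1,3-dipolar cycloaddition of a nitrile ylide to an alkene.

The methoxy member and the methyl member share the same nitrile ylide: N6 bears the positive formal charge and is triply bonded to C4 and singly bonded to C8, the methylene carbon with the negative formal charge. They also share an alkene unit, C7-C1, with a methyl group on C7. Two bonds form in each reaction, C4-C7 and C8-C1, while C7-C1 drops to a single bond, and no bond breaks. The one changed group sits on C1, an atom that gains a bond: the methoxy member has a methoxy group there, attached through oxygen, and the methyl member has a methyl group. Each product is a five-membered ring of four carbons and one nitrogen. A double bond joins C4 to N6 in this ring, and C8 remains a methylene group.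

The barriers are told in electronic energy, in the gas phase; two barriers that lie 1.0 kcal/mol or less apart count as too close to call; either member's barrier starts from the separated molecules; no structure is optimised anew for either level: the geometries are those of B3LYP-D3(BJ)/def2-SVP.

The methoxy member's barrier stands at 13.5 kcal/mol and the methyl member's at 10.8 kcal/mol at M06-2X/def2-TZVP: the two lie 2.7 kcal/mol apart, and the methyl member has the lower barrier.

At ωB97M-V/def2-TZVP the calculation gives 13.4 kcal/mol for the methoxy member and 10.5 kcal/mol for the methyl member: the two lie 2.9 kcal/mol apart, and the methyl member has the lower barrier.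

The methoxy member's barrier moves by -0.1 kcal/mol from M06-2X/def2-TZVP to ωB97M-V/def2-TZVP, the methyl member's by -0.3 kcal/mol; the gap between the two, counted as the methyl member's barrier less the methoxy member's, changes from -2.7 kcal/mol to -2.9 kcal/mol, by 0.2 kcal/mol.

Among 72 counted pairs that 93 reactions of the class form, the same change of level moves a barrier by 0.3 kcal/mol in the median and a pair's gap by 0.2 kcal/mol, sizes without sign; eight of ten gaps move by 0.4 kcal/mol or less; 62 of the pairs have a gap that is called at M06-2X/def2-TZVP: at ωB97M-V/def2-TZVP the order is kept in 59 of these, turned round in none and too close to call in 3; this pair is one of those counted.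

When a further pair of the class is taken up, what the gap is at M06-2X/def2-TZVP serves as the estimate at ωB97M-V/def2-TZVP, and 0.4 kcal/mol is what eight of ten keep within; against a gap's 0.2 kcal/mol, a barrier's own median move is 0.3 kcal/mol: more, but not twice as much; how true either level is lies outside these numbers.

This pair's gap moves by 0.2 kcal/mol, within the 0.4 kcal/mol that eight of ten keep; the pair's order holds: the methyl member has the lower barrier at M06-2X/def2-TZVP and at ωB97M-V/def2-TZVP.

How often such an estimate holds was counted on some computed cases of the class; for further cases it may hold less often.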